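`COc1ccccc1[C:7]#[N+:6][N-:8][C:3](C)=[CH2:5]>>COc1ccccc1[C:7]1=[N:6][N:8]=[C:3](C)[CH2:5]1`

`CC(=O)c1ccc([C:7]#[N+:6][N-:8][C:3](C)=[CH2:5])cc1>>CC(=O)c1ccc([C:7]2=[N:6][N:8]=[C:3](C)[CH2:5]2)cc1`

Each of the two reactions drawn here, read from left to right, is a 1,5-electrocyclisation of an N-vinyl nitrile imine.

The single change between the two structures is the aryl group on C7: the 2-methoxyphenyl member carries a 2-methoxyphenyl ring there, the 4-acetylphenyl member a 4-acetylphenyl ring. Everything else in the two molecules is the same. Each reactant holds an open chain of five atoms, C7, N6, N8, C3 and C5. C7 is bound to N6 by a triple bond, and N6 carries a formal positive charge; N8, bound to N6, carries a formal negative charge. N8 is joined to C3, which holds a methyl group and is double-bonded to the methylene end, C5. In both reactions the two ends of this chain meet: the new bond C7-C5 forms, and no bond breaks. N8-C3 rises to a double bond, C3-C5 drops to a single bond, and C7-N6 is drawn as a double bond in the product. The aryl group stands directly on C7, an atom that gains a bond. Within that aryl ring, the methoxy group sits on the ring carbon next to the one bound to C7, and the acetyl group sits on the ring carbon opposite it. Each product is a neutral five-membered ring of three carbon atoms and two adjacent nitrogen atoms, with a methylene group in the ring, a methyl group on one ring carbon and the aryl group on another.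

The barriers are given in electronic energy, all of them at B3LYP-D3(BJ)/def2-SVP; the geometries come from the gas phase for both media; no lower barrier is named where the two lie within 1.0 kcal/mol; both members' barriers are counted from the reactant at its lowest located minimum. In the gas phase the barrier is 19.5 kcal/mol for the 2-methoxyphenyl member and 17.9 kcal/mol for the 4-acetylphenyl member: the 4-acetylphenyl member has the lower barrier, by 1.6 kcal/mol. The 2-methoxyphenyl member's barrier stands at 18.5 kcal/mol and the 4-acetylphenyl member's at 17.6 kcal/mol in a conductor-like polarizable continuum model of toluene; at 0.9 kcal/mol apart the two are too close to call. Between the gas phase and the conductor-like model of toluene the two barriers move by -1.0 kcal/mol (the 2-methoxyphenyl member) and -0.3 kcal/mol (the 4-acetylphenyl member); the 4-acetylphenyl member's barrier less the 2-methoxyphenyl member's makes a gap of -1.6 kcal/mol before the change and of -0.9 kcal/mol after, a move of 0.7 kcal/mol. Taking the counted pairs of the class together, 86 pairs of 59 reactions, a gap moves by 0.2 kcal/mol in the median where a barrier moves by 0.3 kcal/mol (sizes alone), and by 0.4 kcal/mol or less in eight pairs of ten; among the 41 pairs with a called gap in the gas phase the order is the same in the conductor-like model of toluene for 32, the other way round for none and too close to call for 9; the count takes in this pair too. For a further pair of this class, the gap in the gas phase carries over to the conductor-like model of toluene as it is, within 0.4 kcal/mol in eight cases of ten; a barrier by itself moves by 0.3 kcal/mol in the median, more than a gap (0.2 kcal/mol) but less than twice as far; these numbers are on the change of medium alone, not on how true the continuum model is. This pair's gap moves by 0.7 kcal/mol, beyond the allowance of 0.4 kcal/mol; the pair's order, called in the gas phase, comes too close to call in the conductor-like model of toluene.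

How often such an estimate holds was counted on some computed cases of the class; for further cases it may hold less often.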